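Start with the groups at the reacting atoms, and keep the drawing in front of you: `CC(C)C/[C:2]([CH-:9][N+:7]#[C:5]C)=[N:3]\C>>CC(C)C[c:2]1[cH:9][n:7][c:5](C)[n:3]1C`. The step drawn here, read from left to right, is a ring closure of a C-imidoyl nitrile ylide to an imidazole. What do you find on the left? N3 carries a methyl group, and C5 carries another. C2 carries an isobutyl group and is joined to N3 by a double bond. C9 is a carbon with one hydrogen and the formal negative charge, and it links C2 to N7. N7 bears the formal positive charge and is joined to C5 by a triple bond. Now the right side: what molecule do you have there? You have a neutral imidazole, a ring of five atoms in the order C2, C9, N7, C5, N3. Which bond is new? C5-N3 forms, and it closes that ring. Which bonds are gone? Between these labelled atoms, none is lost outright; what you see instead are changes of bond order as drawn. C2-N3 drops to a single bond. C9-C2 rises to a double bond. C5-N7, triple on the left, is drawn double on the right, and both formal charges are gone. On the right, N3 has bonds to three carbons and N7 has bonds to two. The geometries come from B3LYP-D3(BJ)/def2-SVP and stay the same at both levels; by reaction energy is meant the difference between the reactant and the product, each at its lowest located minimum; the energies are electronic, in the gas phase. This step's reaction energy is -61.2 kcal/mol at B3LYP-D3(BJ)/def2-SVP and -67.9 kcal/mol at ωB97M-V/def2-TZVP, a shift of -6.7 kcal/mol. Among the 43 steps counted for this class, the shift has its median at -6.6 kcal/mol; -7.4 kcal/mol to -6.0 kcal/mol holds eight of ten; among those counted, this step lies inside that span. Given a further step of the class, the class's rule gives its reaction energy at ωB97M-V/def2-TZVP as the one at B3LYP-D3(BJ)/def2-SVP less 6.6 kcal/mol; the margin is 0.8 kcal/mol, as far as that span reaches from the median; the margin tells how well the one level can stand in for the other in this class, not how accurate either is. Applied to this step, the rule turns -61.2 kcal/mol into -67.8 kcal/mol (less 6.6 kcal/mol); the calculation at ωB97M-V/def2-TZVP has -67.9 kcal/mol; 0.1 kcal/mol apart, inside the margin.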